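Two ring closures are open to `C[C:6](C)=[CH:9][CH:4]=[C:7](N)N`, and each asks for one new carbon-carbon bond. In channel 1 the new bond is C6-C4, which closes a ring of three atoms, C6, C9 and C4. The product as drawn, `C[C:6]1(C)[C@@H:4]([C:7](N)=[NH2+])[CH-:9]1`, carries a formal negative charge on C9 and a formal positive charge on one nitrogen of the group at C7. Between the drawn structures C6-C9 drops to a single bond, C7-C4 drops to a single bond as well, and the bond from C7 to that nitrogen rises to a double bond. In channel 2 the new bond is C7-C6, which joins the two outer carbons of the four-carbon chain and closes a ring of four atoms. The product, `C[C:6]1(C)[CH:9]=[CH:4][C:7]1(N)N`, is drawn with no formal charges. Here C7-C4 drops to a single bond, C6-C9 drops to a single bond, and C4-C9 rises to a double bond.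

The same reactant serves both channels, with two methyl groups on C6 and two amino groups on C7. What is open? How close have the two carbons of the new bond come at each saddle point? How is charge spread over them there? How high does each saddle point stand, and what does each product cost?

The geometry comes before the energies. The calculation gives C6-C4 measuring 1.75 Å at the transition state of channel 1. For the other ring closure it gives C7-C6 measuring 2.21 Å at the transition state of channel 2.

Now the charges, with a word on what they are: bond orders are Wiberg bond orders in the IAO basis and charges are IAO charges, at B3LYP-D3(BJ)/def2-SVP on the data set's geometries. On the two carbons that join in the three-membered ring the calculation puts a charge of 0.13 e on C6 at the transition state of channel 1 and a charge of -0.18 e on C4. On the two carbons that join in the four-membered ring it puts a charge of 0.24 e on C7 at the transition state of channel 2 and a charge of -0.05 e on C6.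

Where does each saddle point stand between its reactant and its product? By the calculation, the transition state of channel 1 is late. For the other closure, the transition state of channel 2 is central.

The energies need a convention: barriers are counted from the reactant as the data set optimised it on its own; unless something else is named they are given in electronic energy, in the gas phase, at B3LYP-D3/TZVP. The energies are the RGD1 data set's own, at B3LYP-D3/TZVP; the set assigned each saddle point to its reaction with a trained classifier and reports no path followed from any of them at a DFT level; bond orders and charges are ours, at B3LYP-D3(BJ)/def2-SVP on the data set's geometries.

What does each product cost? According to the calculation, the reaction energy in electronic energy at B3LYP-D3/TZVP in the gas phase (between the molecules of the two sides, each as the data set optimised it on its own) on channel 2, 28.5 kcal/mol, is lower than that on channel 1, 65.2 kcal/mol.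

How high are the two barriers? The calculation finds that from channel 1 to channel 2 the barrier in electronic energy at B3LYP-D3/TZVP in the gas phase (above the reactant as the data set optimised it on its own) goes down by 18.7 kcal/mol, from 68.2 kcal/mol to 49.5 kcal/mol. On these computed barriers, channel 2 is favoured over channel 1, of the channels that the data set holds from this reactant.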